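`CC(C)[C@@H:4]([CH:2]=[CH2:7])[N+:5](C)(C)[O-:1]>>CC(C)/[CH:4]=[CH:2]\[CH2:7][O:1][N:5](C)C`

`CCOC(=O)[C@H:4]([CH:2]=[CH2:7])[N+:5](C)(C)[O-:1]>>CCOC(=O)/[CH:4]=[CH:2]\[CH2:7][O:1][N:5](C)C`

Read from left to right, both reactions drawn here are of one class: each is a [2,3]-Meisenheimer rearrangement of an allylic amine oxide.

The two structures differ at one position: C4 carries an isopropyl group in the isopropyl member and an ethoxycarbonyl group in the ethoxycarbonyl member. Each reactant is a tertiary amine oxide with a formal positive charge on N5 and a formal negative charge on O1. N5 also bears two methyl groups and is bonded to C4. Besides N5 and the varied group, C4 holds one hydrogen and the vinyl unit, in which C2 is doubly bonded to the methylene end C7. The reacting atoms run as a chain from O1 through N5, C4 and C2 to C7. In both reactions the new bond C7-O1 forms and C4-N5 breaks in the same step, while the nitrogen-oxygen bond stays. C7-C2 drops to a single bond and C2-C4 rises to a double bond. The varied group sits directly on C4, the carbon that loses its bond to N5, and none of its own atoms takes part in a bond change. Each product is a neutral hydroxylamine ether: N5 keeps its two methyl groups, O1 links N5 to the methylene carbon C7, and the varied group stands on the alkene carbon C4.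

Two barriers that lie 1.0 kcal/mol or less apart count as too close to call; either member's barrier starts from the reactant at its lowest located minimum; all barriers here are electronic energies in the gas phase; one set of geometries, from B3LYP-D3(BJ)/def2-SVP, serves both levels.

For the isopropyl member the barrier at M06-2X/def2-TZVP is 26.5 kcal/mol, for the ethoxycarbonyl member it is 15.1 kcal/mol: the two lie 11.4 kcal/mol apart, and the ethoxycarbonyl member has the lower barrier.

The barriers at ωB97M-V/def2-TZVP are 25.3 kcal/mol for the isopropyl member and 15.0 kcal/mol for the ethoxycarbonyl member, a gap of 10.3 kcal/mol with the ethoxycarbonyl member as the lower.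

The isopropyl member's barrier moves by -1.2 kcal/mol from M06-2X/def2-TZVP to ωB97M-V/def2-TZVP, the ethoxycarbonyl member's by -0.1 kcal/mol: the gap (the ethoxycarbonyl member's barrier less the isopropyl member's) goes from -11.4 kcal/mol to -10.3 kcal/mol and so moves by 1.1 kcal/mol.

Among 196 counted pairs that 103 reactions of the class form, the median size of a barrier's move is 1.2 kcal/mol, that of a gap's move 0.3 kcal/mol; 1.2 kcal/mol or less is the move of eight gaps in ten; of the 130 pairs whose gap is called at M06-2X/def2-TZVP, the order at ωB97M-V/def2-TZVP is the same in 126, the reverse in none and too close to call in 4; this pair is among those counted.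

Where a further pair of the class comes in, what the gap is at M06-2X/def2-TZVP serves as the estimate at ωB97M-V/def2-TZVP, and eight of ten stay within 1.2 kcal/mol of that; a barrier by itself moves by 1.2 kcal/mol in the median, at least twice as far as a gap (0.3 kcal/mol); these numbers leave aside how near either level comes to the truth.

For this pair the gap's move is 1.1 kcal/mol: within the 1.2 kcal/mol that covers eight cases of ten; the pair's order holds: the ethoxycarbonyl member has the lower barrier at M06-2X/def2-TZVP and at ωB97M-V/def2-TZVP.

How often such an estimate holds was counted on some computed cases of the class; for further cases it may hold less often.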